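`CC(=O)[CH:1]=[N+:3]=[N-:4].CC(=O)[C:5](C)=[CH2:6]`

Among the bonds to be made and changed are C1-C6, N4-C5, C1-N3 and C6-C5, labelled in the reaction as drawn: `CC(=O)[CH:1]=[N+:3]=[N-:4].CC(=O)[C:5](C)=[CH2:6]>>CC(=O)[C@@H:1]1[N:3]=[N:4][C@:5](C)(C(C)=O)[CH2:6]1`. The step drawn here, read from left to right, is a 1,3-dipolar cycloaddition of a diazo compound to an alkene. On the left stand two molecules. In the diazo compound, C1 carries one hydrogen and an acetyl group and is double-bonded to N3, and N3 is double-bonded to the terminal N4; the drawing places a formal positive charge on N3 and a formal negative charge on N4. In the alkene, C5 carries a methyl group and an acetyl group and is double-bonded to C6, a methylene end. On the right stands one molecule, a ring of five atoms running C1, N3, N4, C5, C6, with no formal charges. C1-C6 forms, a new bond between the diazo carbon and the methylene end. N4-C5 forms and closes the ring at the carbon with the methyl and acetyl groups. C1-N3 drops to a single bond, and C6-C5 drops to a single bond. The two ring nitrogens are joined by a double bond. C1 and C5 are stereocentres in the product, each drawn with a defined configuration. By reaction energy is meant the difference between the separate, relaxed molecules of the two sides; all energies are electronic energies in the gas phase; one set of geometries, optimised at B3LYP-D3(BJ)/def2-SVP, serves both levels. At M06-2X/def2-TZVP this step's reaction energy is -26.4 kcal/mol; at ωB97M-V/def2-TZVP it is -31.2 kcal/mol, a shift of -4.8 kcal/mol. Over 719 counted steps of this class, shifts run from -4.9 kcal/mol to -3.6 kcal/mol in eight cases of ten, with a median of -4.3 kcal/mol; among those counted, this step lies inside that span. For a further step of this class, the reaction energy at ωB97M-V/def2-TZVP is estimated as the one at M06-2X/def2-TZVP less 4.3 kcal/mol, usually to within 0.7 kcal/mol, as far as that span reaches from the median; the margin tells how well the one level can stand in for the other in this class, not how accurate either is. This step by the rule: -26.4 kcal/mol less 4.3 kcal/mol comes to -30.7 kcal/mol, where ωB97M-V/def2-TZVP gives -31.2 kcal/mol, 0.5 kcal/mol away, inside the margin.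

How often such an estimate holds was counted on some computed cases of the class; for further cases it may hold less often.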